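The opening thought on seeing `C/[N:4]=[C:5](C)/[CH:8]=[C:6](/C)[O:7][C:1](=O)c1ccoc1>>C[N:4](/[C:5](C)=[CH:8]\[C:6](C)=[O:7])[C:1](=O)c1ccoc1` concerned the acyl carbon C1, which is bonded to O7 on the left and to N4 on the right. As drawn, from left to right, this step is a 1,5-shift of an acyl group from oxygen to nitrogen.

On the left, N4 carries a methyl group and a double bond to C5. C5 carries a methyl group and is joined to C8, C8 is doubly bonded to C6, and C6 carries another methyl group and O7. O7 is bonded in turn to C1, which also holds a carbonyl oxygen and a furan ring. On the right, N4 has three single bonds, to its methyl group, to C5 and to C1, while C5 is doubly bonded to C8 and C6 is doubly bonded to O7. Read across the arrow, N4-C1 forms and O7-C1 breaks. C5-C8 and C6-O7 each rise to a double bond, and N4-C5 and C8-C6 each drop to a single bond. The left side holds an imine and an enol ester, and the right side holds an amide and a ketone.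

From these structures the forecaster reasoned that conjugation with the chain should make the imine nitrogen nucleophilic. The methyl group on N4 should add a little to that nucleophilicity. N4 would then attack the carbonyl carbon C1 as the bond from C1 to O7 gave way. The forecaster judged the exchange of imine and enol ester for amide and ketone to be strongly favourable. The furan ring was thought to raise the barrier slightly by donating into the carbonyl. The forecaster inferred the height of the barrier from the favourable drive and the organised cyclic geometry. With both changes meeting at C1, the transition state should have a tetrahedral look at that carbon. The forecaster expected N4-C1 and O7-C1 each to be partly developed and stretched. It also expected the transition state to stand at a central position along the path.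

The energies come next: what follows is free energy (low modes after Grimme, 1 M) at ωB97M-V/def2-TZVP on geometries from B3LYP-D3(BJ)/def2-SVP in the gas phase wherever nothing else is named, with each barrier counted from the reactant at its lowest located minimum. The exchange of functional groups comes with a -8.1 kcal/mol reaction energy in free energy (low modes after Grimme, 1 M) between the separate, relaxed molecules of the two sides at ωB97M-V/def2-TZVP//B3LYP-D3(BJ)/def2-SVP in the gas phase. As for the climb to the saddle point, on the geometries optimised at B3LYP-D3(BJ)/def2-SVP, the saddle point's and those of the minima on both sides, the barrier in free energy (low modes after Grimme, 1 M) above the reactant at its lowest located minimum in the gas phase comes to 7.6 kcal/mol at B3LYP-D3(BJ)/def2-SVP, 9.0 kcal/mol at M06-2X/6-311+G(d,p), 6.3 kcal/mol at PBE0-D3(BJ)/def2-TZVP, 8.1 kcal/mol at ωB97X-D/6-311+G(d,p) and 8.9 kcal/mol at ωB97M-V/def2-TZVP. The blind forecast of 24.0 kcal/mol for the barrier in free energy (low modes after Grimme, 1 M) above the reactant at its lowest located minimum at ωB97M-V/def2-TZVP//B3LYP-D3(BJ)/def2-SVP in the gas phase was 15.1 kcal/mol too high.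

Continuum corrections are the next item. Going from the gas phase to the SMD (solvation model based on density) continuum model of toluene at B3LYP-D3(BJ)/def2-SVP, in electronic energy, lowers the barrier, counted from the reactant at its lowest located minimum, by 1.2 kcal/mol. Going from the gas phase to the SMD (solvation model based on density) continuum model of acetonitrile at B3LYP-D3(BJ)/def2-SVP, in electronic energy, lowers the barrier, counted from the reactant at its lowest located minimum, by 2.2 kcal/mol.

Turning to the saddle point itself, the path has a single stage. The optimised structure carries a single imaginary frequency of 270i cm-1. N4-C1 makes up 84% of the stretching of the two forming and breaking bonds in the imaginary mode, and O7-C1 makes up 16% of the stretching of the two forming and breaking bonds in the imaginary mode.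

The amide bond stands as N4-C1 at 1.42 Å at the product end of the path, and the saddle point holds N4-C1 at 1.84 Å at the transition state. For this bond, the forecast of 1.95 Å for N4-C1 was 0.11 Å too long, which counts as a hit. The bond to the departing oxygen starts as O7-C1 at 1.38 Å at the reactant end of the path, and the saddle point holds O7-C1 at 1.52 Å at the transition state. The forecast of 1.75 Å for O7-C1 was 0.23 Å too long.

The electronic structure of the saddle point comes after the distances, and charges are IAO charges and bond orders are Wiberg bond orders in the IAO basis, at B3LYP-D3(BJ)/def2-SVP. The two bonds at C1 show a bond order of 0.47 for N4-C1 at the transition state and a bond order of 0.71 for O7-C1. The two bonds gaining order in the chain show a bond order of 1.20 for C5-C8 and a bond order of 1.20 for C6-O7. The two bonds losing order show a bond order of 1.61 for N4-C5 and a bond order of 1.54 for C8-C6. For the atoms, the calculation assigns N4 a charge of -0.30 e on N4 at the reactant end of the path and a charge of -0.19 e on N4 at the transition state. O7 carries a charge of -0.33 e on O7 at the reactant end of the path and a charge of -0.36 e on O7 at the transition state. C1 carries a charge of 0.53 e on C1 at the reactant end of the path and a charge of 0.50 e on C1 at the transition state.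

How far along the path does the saddle point stand? N4-C1 stands at 43% of its change in bond order, and O7-C1 stands at 27% of its change in bond order. The two forming and breaking bonds have made 35% of their change in bond order on average. The blind forecast that the transition state would be central does not hold: the transition state is early.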